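`C[O:2][CH:4](O)[C:9](C)(C)[C:8]#N`

On the left of the drawing, C4 carries a hydrogen, a hydroxyl group and the oxygen O2 of a methoxy group, and its neighbour C9 carries two methyl groups and a cyano group, attached through the cyano carbon C8: `C[O:2][CH:4](O)[C:9](C)(C)[C:8]#N>>C[C:9](C)=[CH:4]O.C[O:2][C:8]#N`. In this step, as in every member of its class, a carbon-oxygen bond forms, a carbon-carbon bond breaks, a carbon-oxygen bond breaks and a carbon-carbon single bond becomes a double bond; the members are steps that start from one molecule, all from two public data sets and recomputed here. In the steps of one class the same bonds change and the same ones share an atom; the members have at most 10 non-hydrogen atoms.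

The reactant is a single open-chain molecule, a hemiacetal at C4 with a quaternary carbon at C9. No formal charge appears on either side of the drawing. The methoxy oxygen O2 and the cyano carbon C8 stand on neighbouring carbons, and the chain between them runs through C4 and C9. The new bond O2-C8 forms between these two atoms. C9-C8 breaks, which takes the cyano group off C9, and C4-O2 breaks, which takes the methoxy group off C4. At the saddle point O2, C8, C9 and C4 make up a ring of four atoms. The products are two separate molecules. C9-C4 rises to a double bond, which makes `C[C:9](C)=[CH:4]O` an enol, with the hydroxyl group on one alkene carbon, C4, and the two methyl groups on the other, C9. The second product is methyl cyanate, `C[O:2][C:8]#N`, in which C8 now bears O2 in place of C9.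

The two barriers told here count from the minimum at the reactant end of the path; in this class one molecule passes through the saddle point; all at B3LYP-D3(BJ)/def2-SVP, geometries and harmonic frequencies too, as an ideal gas at 298.15 K and 1 atm. A Gibbs free energy of activation adds to the electronic barrier the changes in zero-point energy, thermal enthalpy and, times minus the temperature, entropy. This step's barrier goes from 68.1 kcal/mol in electronic energy to 65.1 kcal/mol in free energy: by -3.0 kcal/mol. Taken alone the entropy term amounts to -0.6 kcal/mol; with one molecule, translation is kept and rotation nearly so, and what changes is vibration. 325 steps of the class are counted: their median correction is -2.8 kcal/mol, and four of five run from -4.6 kcal/mol to -1.5 kcal/mol; this step's correction lies inside that range. On a further step of the class take 2.8 kcal/mol off the electronic barrier and keep a margin of 1.8 kcal/mol: that held in at least four of five counted steps. 68.1 kcal/mol less 2.8 kcal/mol leaves 65.3 kcal/mol; computed: 65.1 kcal/mol; the gap, 0.2 kcal/mol, lies inside the margin.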